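Two bonds change in the step drawn as `Nc1ccc(-n2c3c(c(nc[n:9]3)N)c(=O)cc2)cc1.C[CH2:1][Br:3]>>c1(ccc(cc1)-n1c2[n+:9](cnc(c2c(cc1)=O)N)[CH2:1]C)N.[Br-:3]`: N9-C1 forms and C1-Br3 breaks. The drawing shows a substitution of halide by a pyridine-type ring nitrogen. In the substrate, N9 is a ring nitrogen bonded to two ring carbons and to nothing else. In the bromoethane, C1 is the methylene carbon, bonded to the methyl carbon and to Br3. In the products, N9 bears the ethyl group and a formal positive charge, while Br3 stands alone as a bromide anion. The reactants carry no formal charge, so the step as drawn divides two neutral molecules into a cation and an anion.

How high is the saddle point of this one step? Is its height a single number, or does it depend on the kind of energy quoted and on the zero of the count?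

In what follows, gas-phase electronic energy is meant, counted from the separate molecules, unless noted. Both energies and geometries were obtained with OrbMol v2, which is a neural network potential. For this step the computation finds a barrier of 26.3 kcal/mol, in electronic energy, above the separate molecules. The barrier belongs to one starting conformer.

Now the kind of energy. In the treatment of low modes after Grimme, the entropy of each vibration lies between that of a harmonic oscillator and that of a free rotor, the softer vibrations standing closer to the rotor, while zero-point energy and enthalpy stay harmonic. With that treatment the same saddle point carries a barrier of 40.1 kcal/mol, in free energy (Grimme's treatment of low modes, 298 K, 1 atm), above the separate molecules. Put as a shift, the barrier measured from the separated molecules grows by 13.8 kcal/mol once free energy replaces electronic energy.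

From where is the barrier counted? The substrate and the bromoethane offer a second zero beside the separate molecules, and the two zeros differ. Returning to electronic energy, from the two partners' complex the electronic barrier is 8.3 kcal/mol higher than from the separated molecules. The calculation has, for the one saddle point, a barrier of 34.6 kcal/mol, in electronic energy, above the complex of both partners. Beside it stands a barrier of 35.7 kcal/mol, in free energy, above the complex of both partners. The potential aims to copy ωB97M-V in def2-TZVPD.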